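Which bonds have to be made and broken when you read this reaction, `C/[C:3](=[N:1]\c1ccoc1)[O:4][c:6]1ccccc1>>C[C:3]([N:1](c1ccoc1)[c:6]1ccccc1)=[O:4]`?

As drawn, from left to right, this step is a Chapman rearrangement.

You have to make one new bond, C6-N1, and break one, C6-O4. What is C6? It is the carbon of the phenyl ring that carries O4 on the left and N1 on the right, and each of the two ring carbons beside it carries a hydrogen. C6 leaves O4 and passes to N1, from one end of the three-atom chain O4, C3, N1 to the other.

Now look at the left-hand molecule, an aryl imidate. C3 carries a methyl group, a double bond to N1 and a single bond to O4, and O4 links C3 to the phenyl ring. What else sits on N1? A furan ring, a five-membered ring with one oxygen, attached through a ring carbon that has no bond to the ring oxygen.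

What happens at C3? O4-C3 rises to a double bond and C3-N1 drops to a single bond, and that makes the right-hand molecule an amide. Its N1 has three carbon neighbours, namely C3, C6 and the furan carbon, and carries no hydrogen, while O4 has C3 as its one neighbour. Both molecules are neutral, and you can count the same atoms on each side.

The structures are the gas-phase ones throughout, and a solvent model is laid on them in single-point calculations; barriers are heights above the reactant at its lowest located minimum; the barriers told here are electronic energies, all at B3LYP-D3(BJ)/def2-SVP. This step's barrier stands at 41.9 kcal/mol in the gas phase and at 41.2 kcal/mol in a conductor-like polarizable continuum model of toluene: the change of medium shifts the barrier by -0.7 kcal/mol. Taking the 151 counted steps of the class together, the shifts centre on a median of -1.1 kcal/mol, with eight of ten inside -1.9 kcal/mol to -0.6 kcal/mol; this step belongs to those counted and lies within that span. If a further step of this class is in question, its barrier in the gas phase less 1.1 kcal/mol stands for the one in the conductor-like model of toluene, plus or minus 0.8 kcal/mol (so far does the span reach from its median); that margin is on the change of medium alone; more than half of the median shift is margin here (0.8 kcal/mol of 1.1 kcal/mol): the direction carries to a further step, the size much less so. Worked through for this step, 41.9 kcal/mol less 1.1 kcal/mol equals 40.8 kcal/mol, and the calculation in the conductor-like model of toluene has 41.2 kcal/mol; the two lie 0.4 kcal/mol apart, inside the margin; without the 1.1 kcal/mol of the rule the gap is 0.7 kcal/mol.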